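Which bonds have to be made and broken in `O=[C:6]=[CH:4]Cl.C[C:3]1=[CH:2]C1>>C[C@@:3]12C[C@@H:2]1[C:6](=O)[C@H:4]2Cl`, and how high is the barrier of this step?

As drawn, from left to right, this step is a [2+2] cycloaddition of a ketene with an alkene to a cyclobutanone.

Two bonds have to be made: C4-C3 and C6-C2. No bond has to be broken outright. Two double bonds each give up one of their two links instead: C4-C6 drops to a single bond, and C2-C3 drops to a single bond. Each of the four labelled carbons therefore takes on one new neighbour.

Now the partners, one at a time. In the ketene, C6 is the central carbon of the chain, with a double bond to oxygen on one side and a double bond to C4 on the other. C6 carries no hydrogen, while C4 bears a chlorine and one hydrogen. The alkene is a three-membered ring made of C3, C2 and an unlabelled methylene carbon, and its double bond, C2-C3, lies inside that ring. C3 bears a methyl group and C2 bears one hydrogen. The new bonds therefore pair the chlorine-bearing C4 with the methyl-bearing C3, and the carbonyl carbon C6 with the hydrogen-bearing C2.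

The product holds a new four-membered ring of C3, C2, C6 and C4, fused to the three-membered ring along C2-C3. C6 is now a ring ketone carbon that keeps its double bond to oxygen. C4 keeps its chlorine and hydrogen, and it is a stereocentre as drawn, as are C2 and C3.

On geometries from B3LYP-D3(BJ)/def2-SVP throughout: electronic energies in the gas phase, with barriers from the separated molecules.

-5.6 kcal/mol: by so much this step's barrier moves from B3LYP/def2-SVP, 11.3 kcal/mol, to B3LYP-D3(BJ)/def2-SVP, 5.7 kcal/mol.

Of its class 86 steps are computed alike: for them that move has a median of -6.1 kcal/mol, and eight of ten lie between -7.0 kcal/mol and -5.3 kcal/mol: this step lies inside that span.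

A next step of this class computed alike: its barrier at B3LYP/def2-SVP plus the class's median, give or take 0.9 kcal/mol, is what to expect at B3LYP-D3(BJ)/def2-SVP: it held in eight of ten or more of these steps.

On this step itself 11.3 kcal/mol with the median added gives 5.2 kcal/mol, 0.5 kcal/mol from the 5.7 kcal/mol at B3LYP-D3(BJ)/def2-SVP: within that allowance.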